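On seeing `COC(=O)[c:3]1c(=O)o[cH:6][cH:7][cH:5]1.C1CC1[CH:4]=[CH2:8]>>COC(=O)[C@@:3]12C(=O)O[C@@H:6]([CH:7]=[CH:5]1)[C@H:4](C1CC1)[CH2:8]2`, the forecaster thought that the ring would act as a four-carbon unit ending at C3 and C6, and that the vinyl group would act as a two-carbon unit ending at C4 and C8.

As drawn, from left to right, this step is a Diels-Alder reaction of a 2-pyrone with an alkene.

Partner A is `COC(=O)[c:3]1[cH:5][cH:7][cH:6]oc1=O`, which bears C3, C5, C6 and C7, and partner B is `[CH2:8]=[CH:4]C1CC1`, which bears C4 and C8.

Two new bonds form, C3-C8 and C6-C4. C3 carries the ester group and is bonded to the ring carbonyl carbon and to C5. C6 is bonded to the ring oxygen and to C7. C4 carries the cyclopropyl ring, and C8 is a methylene end. The cyclopropyl ring is drawn intact on both sides of the arrow. The product keeps the ring oxygen and the carbonyl carbon as a bridge between C3 and C6.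

The forecaster mistook C3 for the electrophilic end of the ring because of the ester group and the neighbouring carbonyl, which in fact make C6 the electrophilic end. It also mistook C6 for the electron-rich end because of the ring oxygen, which in fact donates to C7 and C3. The forecaster assumed that the cyclopropyl group would act as a mild donor, and that C8 would be the nucleophilic end of the alkene. The forecaster argued that pairing C8 with C3 should make C3-C8 the tighter contact at the transition state. It expected C6-C4 to stay long at the substituted C4. The forecaster thought that partner A would have to give up its ring conjugation, and that this would raise the cost. It expected some polar acceleration from the ester group on C3 and from the donor alkene. The forecaster judged that the barrier above the complex should therefore stand somewhat above that of a simple unactivated case. It expected a central transition state between reactants and product.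

How long are the two contacts at the saddle point? The optimised structure has C3-C8 measuring 2.24 Å at the transition state, and the forecast of 2.15 Å for C3-C8 is 0.09 Å shorter than the calculated value and counts as a hit. At the C6 end, the same structure has C6-C4 measuring 2.15 Å, and the forecast of 2.55 Å for C6-C4 is 0.40 Å longer than the calculated value. Set side by side, C3-C8 at the transition state, 2.24 Å, is longer than C6-C4, 2.15 Å. The guess that C3-C8 would be the tighter contact does not hold. The product has C3-C8 measuring 1.57 Å at the product end of the path and C6-C4 measuring 1.55 Å.

Charges are IAO charges and bond orders are Wiberg bond orders in the IAO basis, at B3LYP-D3(BJ)/def2-SVP. How far have the two forming bonds come? The bond order of C3-C8 at the transition state, 0.36, and that of C6-C4, 0.41, are about the same. C3-C8 has covered 38% of the way to its product bond order at the transition state, and C6-C4 has covered 42% of the way to its product bond order. The two forming bonds have made 40% of their change in bond order on average. At the transition state, C6-C4 and C3-C8 are about equally far along. The blind forecast that the transition state would be central holds: this is a central transition state. The path has a single stage.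

The remaining bonds of the reacting atoms come next. In the drawn product C5-C7 rises to a double bond, while C3-C5, C7-C6 and C8-C4 each drop to a single bond. The saddle point has a bond order of 1.52 for C5-C7 at the transition state, beside a bond order of 1.30 for C3-C5 and a bond order of 1.32 for C7-C6. The alkene of partner B stands at a bond order of 1.45 for C8-C4.

What passes between the partners on the way there? Partner A has taken up 0.09 e of charge at the transition state, and partner B has given up 0.09 e of charge at the transition state. Among the frontier orbitals, the gap from the HOMO of partner B to the LUMO of partner A at B3LYP-D3(BJ)/def2-SVP, 4.1 eV, is smaller than the gap from the HOMO of partner A to the LUMO of partner B at B3LYP-D3(BJ)/def2-SVP, 7.3 eV.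

The energies remain. Energies are given in electronic energy at ωB97M-V/def2-TZVP//B3LYP-D3(BJ)/def2-SVP in the gas phase, unless something else is named, and a barrier is counted from the complex of the two partners. Over the whole step the calculation has a reaction energy in electronic energy between the minima at the two ends of the path at ωB97M-V/def2-TZVP//B3LYP-D3(BJ)/def2-SVP in the gas phase that comes to -25.3 kcal/mol.

What does reaching the saddle-point geometry cost each partner? The electronic distortion energy of partner A at B3LYP-D3(BJ)/def2-SVP in the gas phase, 23.4 kcal/mol, is larger than that of partner B, 12.3 kcal/mol. Against this stands an electronic interaction energy of -19.9 kcal/mol between the two distorted partners at the transition state at B3LYP-D3(BJ)/def2-SVP in the gas phase.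

How high is the climb? From the two distorted partners the account leads to a barrier of 15.8 kcal/mol in electronic energy above the separated molecules at B3LYP-D3(BJ)/def2-SVP in the gas phase. Beside it stands a barrier of 24.0 kcal/mol in electronic energy above the complex of the two partners at B3LYP-D3(BJ)/def2-SVP in the gas phase. Keep basis-set superposition in mind: with a double-zeta basis, partners that sit close use each other's basis functions, so the complex and the saddle point both come out a few kcal/mol too low relative to the separated molecules.

The medium enters next. Going from the gas phase to the SMD (solvation model based on density) continuum model of toluene at B3LYP-D3(BJ)/def2-SVP, in electronic energy, moves the barrier, counted from the separated molecules, by 0.7 kcal/mol, which counts as about the same, and going from the gas phase to the SMD (solvation model based on density) continuum model of acetonitrile at B3LYP-D3(BJ)/def2-SVP, in electronic energy, moves the barrier, counted from the separated molecules, by 0.6 kcal/mol, which counts as about the same.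

The reference value is a barrier of 26.2 kcal/mol in electronic energy above the complex of the two partners at ωB97M-V/def2-TZVP//B3LYP-D3(BJ)/def2-SVP in the gas phase. The blind forecast of 24.0 kcal/mol for the barrier in electronic energy above the complex of the two partners at ωB97M-V/def2-TZVP//B3LYP-D3(BJ)/def2-SVP in the gas phase lies 2.2 kcal/mol under the calculated value.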